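`C/[N:2]=[C:6](C1OCCO1)/[CH:3]=[C:7](/C)[O:4][C:1](C)=O`

N2 carries a methyl group and is double-bonded to C6, which also bears the dioxolane ring. C3 is single-bonded to C6 and double-bonded to C7, and C7 holds a methyl group and O4, the oxygen that carries the acetyl group through C1. The reaction as drawn is `C/[N:2]=[C:6](C1OCCO1)/[CH:3]=[C:7](/C)[O:4][C:1](C)=O>>C[N:2](/[C:6](C1OCCO1)=[CH:3]\[C:7](C)=[O:4])[C:1](C)=O`. The step drawn here, read from left to right, is a 1,5-shift of an acyl group from oxygen to nitrogen. As drawn, N2-C1 is a new bond and O4-C1 is lost; C6-C3 and C7-O4 rise to double bonds, while N2-C6 and C3-C7 drop to single bonds.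

The forecaster reasoned that the step would trade an enol ester and an imine for an amide and a ketone. The forecaster judged the new amide carbon-nitrogen bond to be stronger than the enol ester carbon-oxygen bond. It also expected the ketone carbonyl to be more stable than the enol double bond. It concluded that the step would release energy. The forecaster argued that the barrier would be governed by addition of a neutral imine nitrogen to an ester carbonyl, with no solvent to help the developing charge separation. It reasoned that the conjugated chain should spread the charge building on O4 and soften that cost.

Unless something else is named, an energy here is an electronic energy at ωB97M-V/def2-TZVP on geometries from B3LYP-D3(BJ)/def2-SVP in the gas phase, and a barrier is counted from the reactant at its lowest located minimum. For the climb to the saddle point, the calculation arrives at a barrier of 8.6 kcal/mol in electronic energy above the reactant at its lowest located minimum at ωB97M-V/def2-TZVP//B3LYP-D3(BJ)/def2-SVP in the gas phase. The blind forecast of 27.0 kcal/mol for the barrier in electronic energy above the reactant at its lowest located minimum at ωB97M-V/def2-TZVP//B3LYP-D3(BJ)/def2-SVP in the gas phase lies 18.4 kcal/mol over the calculated value.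

Zero-point energy is the vibrational energy that a molecule retains even at absolute zero. With that term included, the step shows a barrier of 8.6 kcal/mol in electronic energy with zero-point energy above the reactant at its lowest located minimum at ωB97M-V/def2-TZVP//B3LYP-D3(BJ)/def2-SVP in the gas phase. Next comes a barrier of 7.9 kcal/mol in enthalpy above the reactant at its lowest located minimum at ωB97M-V/def2-TZVP//B3LYP-D3(BJ)/def2-SVP in the gas phase. The thermal corrections then yield a barrier of 9.9 kcal/mol in free energy (harmonic, 1 atm) above the reactant at its lowest located minimum at ωB97M-V/def2-TZVP//B3LYP-D3(BJ)/def2-SVP in the gas phase. A separate treatment of the low modes gives a barrier of 9.6 kcal/mol in free energy (low modes after Grimme, 1 atm) above the reactant at its lowest located minimum at ωB97M-V/def2-TZVP//B3LYP-D3(BJ)/def2-SVP in the gas phase. The other standard state yields a barrier of 9.9 kcal/mol in free energy (harmonic, 1 M) above the reactant at its lowest located minimum at ωB97M-V/def2-TZVP//B3LYP-D3(BJ)/def2-SVP in the gas phase and a barrier of 9.6 kcal/mol in free energy (low modes after Grimme, 1 M) above the reactant at its lowest located minimum at ωB97M-V/def2-TZVP//B3LYP-D3(BJ)/def2-SVP in the gas phase.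

The same geometries can be passed to other functionals and basis sets. With the saddle point and the minima on both sides kept as optimised at B3LYP-D3(BJ)/def2-SVP, the barrier in electronic energy above the reactant at its lowest located minimum in the gas phase comes to 6.9 kcal/mol at B3LYP-D3(BJ)/def2-SVP, 8.0 kcal/mol at B3LYP/6-31G(d), 9.2 kcal/mol at M06-2X/6-31G(d), 5.0 kcal/mol at PBE0-D3(BJ)/def2-SVP and 8.6 kcal/mol at ωB97M-V/def2-TZVP. Taken one at a time against the geometry's own level, the changes run as follows. In electronic energy in the gas phase, the change from B3LYP-D3(BJ)/def2-SVP to B3LYP/6-31G(d)//B3LYP-D3(BJ)/def2-SVP raises the barrier, counted from the reactant at its lowest located minimum, by 1.2 kcal/mol. Likewise, in electronic energy in the gas phase, the change from B3LYP-D3(BJ)/def2-SVP to M06-2X/6-31G(d)//B3LYP-D3(BJ)/def2-SVP raises the barrier, counted from the reactant at its lowest located minimum, by 2.3 kcal/mol. Finally, in electronic energy in the gas phase, the change from B3LYP-D3(BJ)/def2-SVP to PBE0-D3(BJ)/def2-SVP//B3LYP-D3(BJ)/def2-SVP lowers the barrier, counted from the reactant at its lowest located minimum, by 1.9 kcal/mol.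

Continuum solvent models come last. Going from the gas phase to a conductor-like polarizable continuum model of toluene at B3LYP-D3(BJ)/def2-SVP, in electronic energy, lowers the barrier, counted from the reactant at its lowest located minimum, by 1.2 kcal/mol, and going from the gas phase to the SMD (solvation model based on density) continuum model of toluene at B3LYP-D3(BJ)/def2-SVP, in electronic energy, lowers the barrier, counted from the reactant at its lowest located minimum, by 1.4 kcal/mol. Going from the gas phase to a conductor-like polarizable continuum model of acetonitrile at B3LYP-D3(BJ)/def2-SVP, in electronic energy, lowers the barrier, counted from the reactant at its lowest located minimum, by 2.2 kcal/mol, and going from the gas phase to the SMD (solvation model based on density) continuum model of acetonitrile at B3LYP-D3(BJ)/def2-SVP, in electronic energy, lowers the barrier, counted from the reactant at its lowest located minimum, by 2.2 kcal/mol.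

The step ends with a reaction energy of -8.9 kcal/mol in electronic energy between the minima at the two ends of the path at ωB97M-V/def2-TZVP//B3LYP-D3(BJ)/def2-SVP in the gas phase. The geometry's own level gives a reaction energy of -9.4 kcal/mol in electronic energy between the minima at the two ends of the path at B3LYP-D3(BJ)/def2-SVP in the gas phase. The two sides also show a reaction energy of -10.1 kcal/mol in electronic energy between the separate, relaxed molecules of the two sides at ωB97M-V/def2-TZVP//B3LYP-D3(BJ)/def2-SVP in the gas phase. The blind forecast of -18.0 kcal/mol for the reaction energy in electronic energy between the separate, relaxed molecules of the two sides at ωB97M-V/def2-TZVP//B3LYP-D3(BJ)/def2-SVP in the gas phase lies 7.9 kcal/mol under the calculated value.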